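Whoever forecast this step saw a drawing and the list of bonds that change, and saw no number from any calculation. The step as drawn is `O=C(c1ccc([N+](=O)[O-])cc1)[C@H]1C[C@H:8]2[CH:6]=[N:7][C@@H:9]1[N:1]=[N:5]2>>O=C(c1ccc([N+](=O)[O-])cc1)[C@H]1C[CH:8]=[CH:6][N:7]=[CH:9]1.[N:5]#[N:1]`.

The reactant is a bicycle built on a six-membered ring, and that ring carries a ketone with a nitrophenyl group. Within the ring, C6 and N7 share a double bond. Across the ring, C8 and C9 are bridged by N5 and N1, which share a double bond of their own. What has to happen can be read off the two sides: C8-N5 and N1-C9 break, and N5 and N1 leave as dinitrogen, with N5-N1 rising to a triple bond. In the remaining ring, C8-C6 rises to a double bond, C9-N7 rises to a double bond, and N7-C6 drops to a single bond. As drawn, from left to right, this step is a retro-Diels-Alder loss of dinitrogen from the bicyclic adduct of an azine and an alkene.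

What has to be known beyond the drawing? The height of the barrier, the lengths of the two breaking bonds at the transition state, and where on the path that state stands. The forecaster reasoned that the bridged bicycle and the conjugation developing in the ring would ease the barrier. It reasoned that the cleavage of two sigma bonds would still demand geometric reorganisation. From the stability of dinitrogen the forecaster inferred that the step should be strongly exergonic. The forecaster concluded that the transition state should be early, with both breaking bonds stretched beyond a single-bond length. With two nitrogens on C9, N1-C9 should be the readier bond to cleave, and it should be somewhat longer than C8-N5 at the transition state.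

Now each of these has to be checked against a number, and the energies need a convention. What follows is free energy (low modes after Grimme, 1 atm) at ωB97M-V/def2-TZVP on geometries from B3LYP-D3(BJ)/def2-SVP in the gas phase wherever nothing else is named, with each barrier counted from the reactant at its lowest located minimum. What separates the two ends of the step? Across it the calculation has a reaction energy of -47.6 kcal/mol in free energy (low modes after Grimme, 1 atm) between the separate, relaxed molecules of the two sides at ωB97M-V/def2-TZVP//B3LYP-D3(BJ)/def2-SVP in the gas phase. And how high is the pass between them? The climb comes out as a barrier of 9.3 kcal/mol in free energy (low modes after Grimme, 1 atm) above the reactant at its lowest located minimum at ωB97M-V/def2-TZVP//B3LYP-D3(BJ)/def2-SVP in the gas phase. The blind forecast of 27.0 kcal/mol for the barrier in free energy (low modes after Grimme, 1 atm) above the reactant at its lowest located minimum at ωB97M-V/def2-TZVP//B3LYP-D3(BJ)/def2-SVP in the gas phase lies 17.7 kcal/mol over the calculated value.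

Next come the bonds themselves. How long is each at the transition state, counted from where it starts? For the bond at C8 the optimised structures have C8-N5 at 1.51 Å at the reactant end of the path and C8-N5 at 1.85 Å at the transition state. The forecast of 2.00 Å for C8-N5 is 0.15 Å longer than the calculated value and counts as a hit. The bond at C9 shows N1-C9 at 1.51 Å at the reactant end of the path and N1-C9 at 1.80 Å at the transition state. The forecast of 2.12 Å for N1-C9 is 0.32 Å longer than the calculated value. Side by side, C8-N5 at the transition state, 1.85 Å, is longer than N1-C9, 1.80 Å.

A length is one gauge of a bond, and the place on the path needs a second one. Here charges are IAO charges and bond orders are Wiberg bond orders in the IAO basis, at B3LYP-D3(BJ)/def2-SVP. The bond order of C8-N5 at the transition state, 0.56, and that of N1-C9, 0.58, are about the same. C8-N5 has made 40% of its change in bond order at the transition state, and N1-C9 has made 38% of its change in bond order. At the transition state, C8-N5 and N1-C9 are about equally far along. The calculation assigns this saddle point a synchronicity of 0.97 at the transition state.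

What of the bonds that are drawn with a changing multiplicity? In the ring the transition state has a bond order of 1.25 for C8-C6 at the transition state and a bond order of 1.28 for C9-N7, next to a bond order of 1.57 for N7-C6. Between the departing nitrogens stands a bond order of 2.34 for N5-N1.

Does anything interrupt the way from reactant to products? The path has a single stage. One question is left: where on that path does the transition state stand? The two breaking bonds have made 39% of their change in bond order on average at the transition state. The blind forecast that the transition state would be early holds: the transition state is early.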